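`C=[C:7]=[CH:1][C:4](=O)[O:8]C`

The bonds at issue are C4-C7, C1-O8, C4-O8 and C1-C7, in the step `C=[C:7]=[CH:1][C:4](=O)[O:8]C>>C=[C:7]1[C:4](=O)[CH:1]1[O:8]C`. The bonds that change in this step: a carbon-carbon bond forms, a carbon-oxygen bond forms, a carbon-oxygen bond breaks and a carbon-carbon double bond becomes a single bond; the members of its class, steps that start from one molecule, drawn from a public data set and recomputed here, share this pattern. The sorting looks at the changing bonds and at which of them share an atom, at nothing beyond in the molecule; the members hold up to 10 non-hydrogen atoms. The reactant is an allene ester, an open chain of four carbons capped by a methoxy group. C7 is the central allene carbon: it bears no hydrogen and carries double bonds to the terminal methylene carbon and to C1. C1 bears one hydrogen and is joined by a single bond to the carbonyl carbon C4. C4 carries the carbonyl oxygen and the ester oxygen O8, and O8 bears the methyl group. In the step the C4-O8 bond breaks, and C1-O8 forms, which places the methoxy group on C1. C4-C7 forms between the carbonyl carbon and the central allene carbon, and C1-C7 drops to a single bond. The product is a cyclopropanone, whose ring of three carbons is made up of C1, C4 and C7. C4 is the ring ketone carbon, C7 bears an exocyclic methylene group through a double bond, and C1 bears the hydrogen and the methoxy group. The geometries come from B3LYP-D3(BJ)/def2-SVP; the barriers, electronic energies in the gas phase, count from the minimum at the reactant end of the path. At B3LYP-D3(BJ)/def2-SVP this step's barrier is 88.4 kcal/mol, at ωB97M-V/def2-TZVP 90.2 kcal/mol: a move by +1.8 kcal/mol. Over 125 steps of the class, computed alike, that change has a median of +0.1 kcal/mol; its middle eight tenths run from -1.9 kcal/mol to +3.1 kcal/mol: this step lies inside that span. In the median the class hardly moves, by +0.1 kcal/mol: what matters is the allowance; take the barrier at B3LYP-D3(BJ)/def2-SVP of a next step computed alike and add the median of its class; the barrier at ωB97M-V/def2-TZVP should lie within 3.0 kcal/mol of that: of the steps counted, eight of ten or more bear that out. With nothing added this step's barriers at B3LYP-D3(BJ)/def2-SVP and at ωB97M-V/def2-TZVP lie 1.8 kcal/mol apart; adding the median gives 88.5 kcal/mol and leaves 1.7 kcal/mol: within the allowance. This step is itself among the 125 steps counted.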